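At the reactant end of the path, the two molecules still carry their bonds as drawn: `CCC(=O)[N-:5][N+:4](C)=[CH2:1].C[C:6]#[C:7]C(F)(F)F>>CCC(=O)[N:5]1[N:4](C)[CH2:1][C:6](C)=[C:7]1C(F)(F)F`. In the left-hand molecule, N4 carries a methyl group, stands double-bonded to the methylene carbon C1 and has a positive formal charge. Its neighbour N5 has a negative formal charge and bears the propanoyl group. The other molecule is an alkyne, with a methyl group on C6 and a trifluoromethyl group on C7. C1 and N5 are the two ends of the chain C1, N4, N5, and C6 and C7 are the two carbons of the triple bond. The step drawn here, read from left to right, is a 1,3-dipolar cycloaddition of an azomethine imine to an alkyne.

Two bonds form, C1-C6 and N5-C7. C1-N4 drops to a single bond. C6-C7, a triple bond on the left, stands as a double bond on the right. The molecule on the right has a five-membered ring. Read around it, N5 is bonded to N4, N4 to C1, C1 to C6, C6 to C7, and C7 back to N5. The propanoyl group stays on N5 and the methyl group stays on N4. C6 keeps its methyl group and C7 its trifluoromethyl group. On the right, N4 and N5 carry no formal charge.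

With both sides drawn, what is open lies between them, and energies and bond orders now come in. Read every energy as electronic energy at B3LYP-D3(BJ)/def2-SVP in the gas phase unless the sentence names something else, and every barrier as measured from the complex of the two partners. Charges are IAO charges and bond orders are Wiberg bond orders in the IAO basis. Along the path the bonds change in one stage.

Where does the transition state lie? The transition state is reached at 34% of the stretch of the path in which the bonds change. The pairs to look at there are C1 with C6 and N5 with C7. At 34% of the stretch of the path in which the bonds change the electronic energy at B3LYP-D3(BJ)/def2-SVP in the gas phase is 9.6 kcal/mol above the complex of the two partners, with C1-C6 at 2.23 Å (bond order 0.29), N5-C7 at 2.35 Å (0.23).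

How high is the barrier? The climb comes out as a 9.6 kcal/mol barrier in electronic energy above the complex of the two partners at B3LYP-D3(BJ)/def2-SVP in the gas phase. Beside it stands a 12.5 kcal/mol barrier in electronic energy above the complex of the two partners at ωB97M-V/def2-TZVP//B3LYP-D3(BJ)/def2-SVP in the gas phase.

Is this transition state early or late? Early or late is judged here by the bond orders: on average the two forming bonds have come 25% of their way at the transition state (early under 40%, late over 60%), which makes it early; the place on the way, in per cent of the stretch, is a second measure.

The atoms to read next are again C1 and C6, N5 and C7. How do their bonds stand at the close of the stretch in which the bonds change? At 100% of the stretch of the path in which the bonds change the electronic energy at B3LYP-D3(BJ)/def2-SVP in the gas phase is 38.1 kcal/mol below the complex of the two partners, with C1-C6 at 1.53 Å (bond order 0.98), N5-C7 at 1.56 Å (0.97). At 100% of that stretch the path is not yet at its end: the energy there lies 17.6 kcal/mol above the minimum at the product end of the path. The calculation finds a reaction energy in electronic energy between the minima at the two ends of the path at B3LYP-D3(BJ)/def2-SVP in the gas phase that comes to -55.7 kcal/mol.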